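Two bonds have to form and one has to break in `CO[C:2]#[CH:3].CCO[BH:7]OCC>>CCO[B:7](OCC)[C:2](OC)=[CH2:3]`: C2-B7 and C3-H7 form, and B7-H7 breaks. C2 carries the methoxy group, and C3 already carries a hydrogen. B7 carries two ethoxy groups. C2-C3 is drawn triple on the left and double on the right, and the product has boron and the methoxy group on the same carbon, with C3 as a methylene end.

As drawn, from left to right, this step is a hydroboration of an alkyne by a free monomeric borane, boron and hydrogen adding to one side over four centres.

How high is the saddle point between these two ends, and does one number describe it? Unless something else is named, an energy here is an electronic energy at ωB97M-V/def2-TZVP on geometries from B3LYP-D3(BJ)/def2-SVP in the gas phase and a barrier is counted from the separated molecules. On this footing, the calculation finds a barrier of 32.3 kcal/mol at ωB97M-V/def2-TZVP//B3LYP-D3(BJ)/def2-SVP in the gas phase, in electronic energy, above the separated molecules.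

What becomes of that number once the vibrations enter? Zero-point energy is the term to add here. Going from electronic energy to electronic energy with zero-point energy at B3LYP-D3(BJ)/def2-SVP in the gas phase moves the barrier, counted from the separated molecules, by 0.0 kcal/mol: the two values count as about the same. The corrected quantity stands as a barrier of 32.3 kcal/mol at ωB97M-V/def2-TZVP//B3LYP-D3(BJ)/def2-SVP in the gas phase, in electronic energy with zero-point energy, above the separated molecules.

Where does enthalpy place the saddle point? Going from electronic energy to enthalpy at B3LYP-D3(BJ)/def2-SVP in the gas phase moves the barrier, counted from the separated molecules, by 0.5 kcal/mol: the two values count as about the same. The step has a barrier of 31.8 kcal/mol at ωB97M-V/def2-TZVP//B3LYP-D3(BJ)/def2-SVP in the gas phase, in enthalpy, above the separated molecules.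

What happens in free energy, with every vibration treated as harmonic? Going from electronic energy to free energy (harmonic, 1 atm) at B3LYP-D3(BJ)/def2-SVP in the gas phase raises the barrier, counted from the separated molecules, by 12.3 kcal/mol. This kind of energy gives a barrier of 44.6 kcal/mol at ωB97M-V/def2-TZVP//B3LYP-D3(BJ)/def2-SVP in the gas phase, in free energy (harmonic, 1 atm), above the separated molecules.

Does the handling of the soft vibrations change that figure? The treatment of low modes after Grimme places the entropy of each vibration between that of a harmonic oscillator and that of a free rotor, closer to the rotor the softer the vibration, while zero-point energy and enthalpy stay harmonic. Going from electronic energy to free energy (low modes after Grimme, 1 atm) at B3LYP-D3(BJ)/def2-SVP in the gas phase raises the barrier, counted from the separated molecules, by 13.0 kcal/mol. The step then shows a barrier of 45.3 kcal/mol at ωB97M-V/def2-TZVP//B3LYP-D3(BJ)/def2-SVP in the gas phase, in free energy (low modes after Grimme, 1 atm), above the separated molecules.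

One choice remains open: what does the standard state do to the free energy? Going from electronic energy to free energy (harmonic, 1 M) at B3LYP-D3(BJ)/def2-SVP in the gas phase raises the barrier, counted from the separated molecules, by 10.4 kcal/mol. The harmonic treatment now yields a barrier of 42.7 kcal/mol at ωB97M-V/def2-TZVP//B3LYP-D3(BJ)/def2-SVP in the gas phase, in free energy (harmonic, 1 M), above the separated molecules. Going from electronic energy to free energy (low modes after Grimme, 1 M) at B3LYP-D3(BJ)/def2-SVP in the gas phase raises the barrier, counted from the separated molecules, by 11.1 kcal/mol. The treatment after Grimme now yields a barrier of 43.4 kcal/mol at ωB97M-V/def2-TZVP//B3LYP-D3(BJ)/def2-SVP in the gas phase, in free energy (low modes after Grimme, 1 M), above the separated molecules.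

Where does the step lead once the saddle point is crossed?

The step has a -48.4 kcal/mol reaction energy at ωB97M-V/def2-TZVP//B3LYP-D3(BJ)/def2-SVP in the gas phase, in electronic energy, between the minima at the two ends of the path.

It also has a -49.8 kcal/mol reaction energy at B3LYP-D3(BJ)/def2-SVP in the gas phase, in electronic energy, between the minima at the two ends of the path.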